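The forecaster thought first of an ethyl group shifting from nitrogen to oxygen. We write the step on the board as `C[CH2:5][N+:6]([O-:2])=[CH2:8]>>C[CH2:5][O:2][N:6]=[CH2:8]`. As drawn, the reactant `[CH2:8]=[N+:6]([O-:2])[CH2:5]C` carries a formal positive charge on N6 and a formal negative charge on O2, and the product `[CH2:8]=[N:6][O:2][CH2:5]C` carries no formal charges. C5-N6 breaks and C5-O2 forms. The reacting atoms C5, N6 and O2 make a ring of three atoms at the saddle point.

Let us retell the reasoning that was built on these drawings alone. The forecaster pictured C5 bridging both heteroatoms with partial bonds to each. It reasoned that the methyl group on C5 could help a little with positive charge there. It thought that the negatively charged oxygen should be a good place for the carbon to land. The forecaster argued that the migrating carbon would have only one orbital to share between two partners. It reasoned that the lone pair released on nitrogen could assist only once the old bond was largely broken. The forecaster concluded that the barrier should be high. On the look of the transition state, the forecaster assumed that the neutral product would be the more stable side, and it thought that this would pull the saddle point somewhat toward the reactant. The forecaster judged that bridging both atoms would keep the two partial bonds long and fairly symmetric, so it guessed a central transition state.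

The RGD1 data set reports no path followed from this saddle point at a DFT level; it assigned the saddle point to this reaction with a trained classifier. The saddle point and the energies are the set's: electronic energies at B3LYP-D3/TZVP in the gas phase, each side as the set optimised it. Ours, at B3LYP-D3(BJ)/def2-SVP on the set's geometries, are the bond orders (Wiberg, IAO basis) and the IAO charges. The direction told here is the opposite of the one that the set lists, and the barrier at the set's level is counted from the set's own energies of the saddle point and of the side told here as the reactant.

We take the geometry of the three-atom ring before anything else. For the breaking bond, the optimised saddle point has C5-N6 at 1.91 Å at the transition state. The forecast of 2.05 Å for C5-N6 is 0.14 Å longer than the calculated value and counts as a hit. The forming bond comes next on the board, and the same structure shows C5-O2 at 2.00 Å. About that distance: the forecast of 2.00 Å for C5-O2 is exactly the calculated value and counts as a hit.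

Now we ask how far each bond has come in terms of bond order. The analysis finds C5-N6 with a bond order of 0.43 and C5-O2 with a bond order of 0.34. As shares of the whole change, C5-N6 has made 54% of its change in bond order, and C5-O2 has made 32% of its change in bond order. At the transition state, C5-O2 is less advanced than C5-N6. Over the pair, the two forming and breaking bonds have made 43% of their change in bond order on average at the transition state. On where the saddle point stands between the two sides, the blind forecast that the transition state would be central holds: this is a central transition state.

The energies remain. Between the two sides we have a reaction energy that comes to -2.5 kcal/mol. For the way back, the data set's energies give a reverse barrier above the product that comes to 71.5 kcal/mol. In the direction we have drawn, the calculation gives a barrier above the reactant that comes to 69.0 kcal/mol. The blind forecast of 55.0 kcal/mol for the barrier lies 14.0 kcal/mol under the calculated value.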